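Student: How high is the barrier for this step, and how much does that number depend on the level of theory?

Tutor: Let us take it slowly, and begin with the bonds to make and break, read off the drawing, `CC[C:8](=O)[O:4]/[C:9](C)=[N:2]/c1ccccc1>>CC[C:8](=O)[N:2](c1ccccc1)[C:9](C)=[O:4]`: N2-C8 forms and O4-C8 breaks. Look at the reactant. O4 links C8 to C9, C9 also carries a methyl group, and a double bond joins C9 to N2, which bears the phenyl ring. Now look at the product. N2 is bonded to C8, to C9 and to the phenyl ring, and C8 keeps its ethyl group and its own carbonyl oxygen. C9-O4 rises to a double bond, and C9-N2 drops to a single bond. As drawn, from left to right, this step is a Mumm rearrangement.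

The saddle point and the minima on both sides were optimised at B3LYP-D3(BJ)/def2-SVP, and every further level is a single point on those geometries. That leaves three questions. How high does the saddle point stand above the reactant? What does the step release or cost from end to end? How far do these numbers differ from level to level?

The setting, unless another is named: electronic energy, B3LYP-D3(BJ)/def2-SVP, the gas phase, with a barrier measured from the reactant at its lowest located minimum. Take the barrier here, where the geometries were found: the calculation has a barrier that comes to 18.0 kcal/mol in electronic energy above the reactant at its lowest located minimum at B3LYP-D3(BJ)/def2-SVP in the gas phase. The level that differs only in basis set has a barrier that comes to 17.7 kcal/mol in electronic energy above the reactant at its lowest located minimum at B3LYP-D3(BJ)/def2-TZVP//B3LYP-D3(BJ)/def2-SVP in the gas phase. The level that differs only in functional has a barrier that comes to 18.0 kcal/mol in electronic energy above the reactant at its lowest located minimum at PBE0-D3(BJ)/def2-SVP//B3LYP-D3(BJ)/def2-SVP in the gas phase. The two remaining levels differ in both, and the first of them has a barrier that comes to 20.5 kcal/mol in electronic energy above the reactant at its lowest located minimum at ωB97M-V/def2-TZVP//B3LYP-D3(BJ)/def2-SVP in the gas phase. The other has a barrier that comes to 20.2 kcal/mol in electronic energy above the reactant at its lowest located minimum at ωB97X-D/def2-TZVP//B3LYP-D3(BJ)/def2-SVP in the gas phase.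

Now the two ends of the path, taken in the same order of levels. The geometry's own level has a reaction energy of -14.2 kcal/mol in electronic energy between the reactant and the product, each at its lowest located minimum at B3LYP-D3(BJ)/def2-SVP in the gas phase. Next stands a reaction energy of -12.0 kcal/mol in electronic energy between the reactant and the product, each at its lowest located minimum at B3LYP-D3(BJ)/def2-TZVP//B3LYP-D3(BJ)/def2-SVP in the gas phase. The change of functional brings us to a reaction energy of -14.8 kcal/mol in electronic energy between the reactant and the product, each at its lowest located minimum at PBE0-D3(BJ)/def2-SVP//B3LYP-D3(BJ)/def2-SVP in the gas phase. Of the two remaining levels, the first has a reaction energy of -12.0 kcal/mol in electronic energy between the reactant and the product, each at its lowest located minimum at ωB97M-V/def2-TZVP//B3LYP-D3(BJ)/def2-SVP in the gas phase. The other has a reaction energy of -12.6 kcal/mol in electronic energy between the reactant and the product, each at its lowest located minimum at ωB97X-D/def2-TZVP//B3LYP-D3(BJ)/def2-SVP in the gas phase.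

Finally, set each barrier beside the one from the geometry's own level, again in that order. For the basis set, going from B3LYP-D3(BJ)/def2-SVP to B3LYP-D3(BJ)/def2-TZVP//B3LYP-D3(BJ)/def2-SVP, in electronic energy in the gas phase, moves the barrier, counted from the reactant at its lowest located minimum, by 0.3 kcal/mol: the two values count as about the same. For the functional, going from B3LYP-D3(BJ)/def2-SVP to PBE0-D3(BJ)/def2-SVP//B3LYP-D3(BJ)/def2-SVP, in electronic energy in the gas phase, moves the barrier, counted from the reactant at its lowest located minimum, by 0.0 kcal/mol: the two values count as about the same. Of the levels that differ in both, going from B3LYP-D3(BJ)/def2-SVP to ωB97M-V/def2-TZVP//B3LYP-D3(BJ)/def2-SVP, in electronic energy in the gas phase, raises the barrier, counted from the reactant at its lowest located minimum, by 2.5 kcal/mol. And for the last of them, going from B3LYP-D3(BJ)/def2-SVP to ωB97X-D/def2-TZVP//B3LYP-D3(BJ)/def2-SVP, in electronic energy in the gas phase, raises the barrier, counted from the reactant at its lowest located minimum, by 2.2 kcal/mol.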